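What does this step do, `CC[C@:6]1(c2c(F)c(F)c(F)c(F)c2F)[CH2:2][C:9](=O)[O:4]1>>CC[C:6](c1c(F)c(F)c(F)c(F)c1F)=[CH2:2].O=[C:9]=[O:4]`, and how high is its barrier?

Start with the bonds. Two have to break, C2-C9 and C6-O4, and no bond forms between atoms that are apart in the reactant. What has to be made is bond order: C2-C6 rises to a double bond and O4-C9 rises to a double bond.

Now walk round the reactant, `CC[C@:6]1(c2c(F)c(F)c(F)c(F)c2F)[CH2:2][C:9](=O)[O:4]1`: C6, C2, C9, O4, and back to C6. That is a four-membered ring. The two bonds that break are opposite edges of this ring and share no atom, and the two other edges are C2-C6 and O4-C9.

Next, give each ring atom its neighbours. C6 carries the ethyl group and the pentafluorophenyl ring besides its two ring bonds, so it has four different neighbours and is a stereocentre as drawn. C2 is a methylene carbon between C6 and C9. C9 is the carbonyl carbon, with a double bond to an oxygen outside the ring and single bonds to C2 and O4. O4 is the ring oxygen, bonded to C9 and C6.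

Take the two breaking bonds away and the ring comes apart into two fragments. One holds C6 and C2, with the ethyl group and the pentafluorophenyl ring still on C6: this is the alkene `[CH2:2]=[C:6](CC)c1c(F)c(F)c(F)c(F)c1F`, with its methylene end at C2. C6 has three neighbours there, so the stereocentre is gone. The other fragment holds C9, O4 and the carbonyl oxygen: this is carbon dioxide, `O=[C:9]=[O:4]`, where C9 has a double bond to each oxygen. The ethyl group, the six-membered ring and its five fluorine atoms stand alike on both sides of the arrow.

The point to ask about is the saddle point between the ring and the two fragments.

Energies are electronic, at B3LYP-D3(BJ)/def2-SVP; the barrier is counted from the minimum at the reactant end of the path; each number in a solvent rests on single points at the gas-phase geometries and is set against the gas phase; 0.5 kcal/mol or less counts as about the same.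

For this step the calculation finds a barrier of 30.6 kcal/mol in the gas phase.

In the conductor-like model acetonitrile lowers the barrier by 4.8 kcal/mol and toluene lowers it by 2.4 kcal/mol.

In SMD acetonitrile lowers the barrier by 4.2 kcal/mol and toluene lowers it by 1.9 kcal/mol.

For acetonitrile SMD leaves the barrier 0.6 kcal/mol above the conductor-like model's, the larger of the two gaps between the models.

Charges are IAO charges.

The labelled atoms are C2, the methylene carbon; C6, the ring carbon bearing the ethyl group and the pentafluorophenyl ring; C9, the carbonyl carbon; and O4, the ring oxygen; at them C2-C9 and C6-O4 break, while C2-C6 and O4-C9 rise to double bonds.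

At the transition state the labelled atoms bear 0.24 e more charge, signs aside, than at the reactant end of the path.

Of every 100 steps computed alike whose labelled atoms bear over 0.10 e more charge, signs aside, at the transition state, acetonitrile in the conductor-like model lowers the barrier in 64, leaves it about the same in 20 and raises it in 16: this step is one of the 64 with the lower barrier; in SMD acetonitrile lowers this step's barrier. B3LYP-D3(BJ)/def2-SVP puts this step's gas-phase barrier too low: on the same geometries ωB97M-V/def2-TZVP gives 37.9 kcal/mol.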